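`N[CH:1]=[O:8].C=[CH:4][O:6]N`

Four atoms make up the ring of reacting atoms at the saddle point: C1, O8, C4 and O6. Everything that changes in this step changes inside that ring, so I start there.

The two partners are `N[CH:1]=[O:8]` and `C=[CH:4][O:6]N`. In the amide, C1 carries the amino group and is double-bonded to O8. In the other molecule, C4 is the inner vinyl carbon and is joined to O6, which in turn carries an amino group. The product is `C=[CH:4][O:8][C@H:1](N)[O:6]N`. Reading one drawing against the other: O6-C1 forms, C4-O8 forms, C4-O6 breaks, and C1-O8 drops to a single bond. So the vinyl group ends up on the former carbonyl oxygen, and the aminooxy group ends up on C1, which now bears four different substituents.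

Note to self on the setup: the saddle point and the minima on both sides were optimised at B3LYP-D3(BJ)/def2-SVP, and every other level named below is a single point on those structures.

Questions to keep open while reading on. How high is the barrier for swapping two bonds around this ring? By how much does the number differ when another level is put on the same structures?

The convention, said one time: unless something else is named, an energy here is an electronic energy at B3LYP-D3(BJ)/def2-SVP in the gas phase, and a barrier is counted from the separated molecules.

For the geometry's own level, the calculation gives a barrier in electronic energy above the separated molecules at B3LYP-D3(BJ)/def2-SVP in the gas phase that comes to 61.8 kcal/mol.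

Next level by name, I note a barrier in electronic energy above the separated molecules at M06-2X/def2-TZVP//B3LYP-D3(BJ)/def2-SVP in the gas phase that comes to 65.3 kcal/mol. As for the shift, set against B3LYP-D3(BJ)/def2-SVP, M06-2X/def2-TZVP//B3LYP-D3(BJ)/def2-SVP raises the barrier, counted from the separated molecules, by 3.5 kcal/mol, both in electronic energy in the gas phase.

The remaining level yields a barrier in electronic energy above the separated molecules at ωB97M-V/def2-TZVP//B3LYP-D3(BJ)/def2-SVP in the gas phase that comes to 63.9 kcal/mol. Set against B3LYP-D3(BJ)/def2-SVP, ωB97M-V/def2-TZVP//B3LYP-D3(BJ)/def2-SVP raises the barrier, counted from the separated molecules, by 2.0 kcal/mol, both in electronic energy in the gas phase.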